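Which bonds have to be made and broken in `C[C:8](=O)[N:5](C)/[CH:7]=[N:6]/C(F)F>>C[C:8](=O)[N:6](C(F)F)/[CH:7]=[N:5]/C`?

As drawn, from left to right, this step is a 1,3-shift of an acyl group between the two nitrogens of an amidine. The bond C8-N6 forms and the bond C8-N5 breaks. Four atoms carry the change: C8, N5, C7 and N6.

What sits at these atoms in the reactant? N5 has three neighbours: the carbon of a methyl group, C8 and C7. C8 is the carbonyl carbon of the acetyl group, and it also bears a methyl group of its own. C7 bears one hydrogen, with a single bond to N5 and a double bond to N6. N6 has two neighbours: C7 and the carbon of a difluoromethyl group.

Which bonds between these atoms change besides the two at C8? N5-C7 rises to a double bond, and C7-N6 drops to a single bond.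

What is new in the product? The acetyl group now stands on N6, which also bears the difluoromethyl group and a single bond to C7. N5 now bears only the methyl group and its double bond to C7.

Both barriers count from the reactant at its lowest located minimum, at B3LYP-D3(BJ)/def2-SVP in the gas phase, with geometries and harmonic frequencies of that level; in this class one molecule passes through the saddle point. The energy that vibrations keep at absolute zero, the zero-point energy, differs between starting point and saddle point: that difference is added to the electronic barrier. A correction of -2.3 kcal/mol leads from this step's barrier of 41.3 kcal/mol in electronic energy to 39.0 kcal/mol with zero-point energy. Over 78 counted steps of the class: a median correction of -1.8 kcal/mol, -2.1 kcal/mol to -1.4 kcal/mol for four in five; this step's correction lies under that range. Taking 1.8 kcal/mol off the electronic barrier of each of these steps gave the one with zero-point energy to within 0.4 kcal/mol in at least four cases in five: the margin to keep. 41.3 kcal/mol less 1.8 kcal/mol leaves 39.5 kcal/mol; computed: 39.0 kcal/mol; the gap, 0.5 kcal/mol, lies outside the margin.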